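Reading `Clc1cccc([C:4]#[CH:9])c1.C[BH:3]C>>C[B:3](C)[C:4](c1cccc(Cl)c1)=[CH2:9]`, I have two bonds to make, C4-B3 and C9-H3, and one to break, B3-H3. The step drawn here, read from left to right, is a hydroboration of an alkyne by a free monomeric borane, boron and hydrogen adding to one side over four centres. Partner A is `[CH:9]#[C:4]c1cccc(Cl)c1`, which bears C4 and C9, and partner B is `C[BH:3]C`, which bears H3 and B3. C4-C9 is a triple bond on the left and a double bond on the right. The chlorophenyl ring stands on C4. C9 is the terminal carbon and carries its own hydrogen. Boron carries two methyl groups besides H3. In the product, boron sits on the carbon that bears the ring, and H3 sits on the terminal carbon.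

Four questions are open. Do the three bonds change in a single passage? Where does the saddle point lie between the two ends? Which partner gives electrons? What does it cost to bend each partner into shape? I take them one at a time, geometry before energy.

The optimised saddle point has a single imaginary frequency of 388i cm-1, and the path has a single stage. Which bond does that mode stretch? Of the stretching of the three forming and breaking bonds in the imaginary mode, C9-H3 makes up 82%. Now the distances. The structure has lengths of 1.80 Å for C4-B3 and 1.75 Å for C9-H3 and 1.26 Å for B3-H3 at the transition state. For reference, the reactant end has B3-H3 at 1.22 Å at the reactant end of the path. The product end has C4-B3 at 1.58 Å at the product end of the path and C9-H3 at 1.09 Å.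

Distances are in hand, and bond orders come next. Bond orders are Wiberg bond orders in the IAO basis and charges are IAO charges, at B3LYP-D3(BJ)/def2-SVP. Which of the two new bonds has come further? At the transition state, C4-B3 is further along than C9-H3. I put figures on that: C4-B3 has covered 48% of the way to its product bond order at the transition state, and C9-H3 has covered 17% of the way to its product bond order. And the bond that breaks? B3-H3 has covered 27% of the way to its product bond order. Where does that place the saddle point? On average the three forming and breaking bonds stand at 30% of their change in bond order, and this is an early transition state.

Now the electrons. I compare the two frontier gaps. The gap from the HOMO of partner B to the LUMO of partner A at B3LYP-D3(BJ)/def2-SVP, 7.0 eV, is larger than the gap from the HOMO of partner A to the LUMO of partner B at B3LYP-D3(BJ)/def2-SVP, 6.0 eV. Then I look at the atoms. B3 starts with a charge of 0.21 e on B3 at the reactant end of the path, and the saddle point has a charge of 0.05 e on B3 at the transition state. C9 starts with a charge of -0.20 e on C9 at the reactant end of the path, and the saddle point has a charge of -0.08 e on C9 at the transition state.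

Only now do I turn to energy. Unless the sentence names something else, read every energy as free energy (harmonic, 1 M) at ωB97M-V/def2-TZVP on geometries from B3LYP-D3(BJ)/def2-SVP in the gas phase and every barrier as measured from the complex of the two partners. How high is the climb? The calculation gives a barrier that comes to 11.3 kcal/mol in free energy (harmonic, 1 M) above the complex of the two partners at ωB97M-V/def2-TZVP//B3LYP-D3(BJ)/def2-SVP in the gas phase. Where does the step end? Next comes a reaction energy that comes to -39.2 kcal/mol in free energy (harmonic, 1 M) between the minima at the two ends of the path at ωB97M-V/def2-TZVP//B3LYP-D3(BJ)/def2-SVP in the gas phase.

That leaves the cost of bending. The electronic distortion energy of partner A at B3LYP-D3(BJ)/def2-SVP in the gas phase, 6.6 kcal/mol, is smaller than that of partner B, 18.5 kcal/mol. Against that cost stands an electronic interaction energy of -22.9 kcal/mol between the two distorted partners at the transition state at B3LYP-D3(BJ)/def2-SVP in the gas phase.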